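Question: given `O=[C:6]1[C:3](=[O:8])[O:7][C:5](C(F)(F)F)=[C:4]1C1CC1>>[O+:8]#[C-:3].O=[C:6]=[C:4](C1CC1)[C:5](C(F)(F)F)=[O:7]`, which bonds change between the labelled atoms, and what barrier does the step carry?

As drawn, from left to right, this step is a loss of carbon monoxide from a furan-2,3-dione to an alpha-oxoketene.

O7-C3 and C3-C6 are the two bonds to break, and no bond forms between atoms that are separate in the reactant. The reactant `[O:8]=[C:3]1[O:7][C:5](C(F)(F)F)=[C:4](C2CC2)[C:6]1=O` is a five-membered ring of C3, C6, C4, C5 and O7. C3 lies between O7 and C6 and carries O8 as a carbonyl oxygen. C6 carries a second carbonyl oxygen, which has no label. C4 and C5 are joined by the double bond of the ring. C4 bears the cyclopropyl group, and C5 bears the trifluoromethyl group. C3 and O8 leave as carbon monoxide, `[C-:3]#[O+:8]`, drawn with a triple bond C3-O8, a formal negative charge on C3 and a formal positive charge on O8. The remaining atoms form the open chain `O=[C:6]=[C:4]([C:5](=[O:7])C(F)(F)F)C1CC1`. C6-C4 rises to a double bond, C4-C5 drops to a single bond, and O7-C5 rises to a double bond.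

Every barrier is taken from the reactant at its lowest located minimum; no structure was relaxed in a solvent model: each such model acts on the gas-phase geometries as they are; all barriers rest on electronic energies from B3LYP-D3(BJ)/def2-SVP. This step's barrier stands at 29.2 kcal/mol in the gas phase and at 30.1 kcal/mol in a conductor-like polarizable continuum model of toluene; the shift with the change of medium is +0.9 kcal/mol. Among the steps counted for the class, 368 in all, the barrier shifts by a median of +1.7 kcal/mol, in eight of ten steps by +0.9 kcal/mol to +2.0 kcal/mol; this step is one of the counted; it lies at the lower edge of that span. When a further step of the class is taken up, the class's rule gives that step's barrier in the conductor-like model of toluene as the one in the gas phase plus 1.7 kcal/mol, in most cases within 0.8 kcal/mol, the farthest that the span runs from its median; the margin is as wide as the shift scatters in the class and says nothing of a model's accuracy. With this step's own numbers the rule reads 29.2 kcal/mol plus 1.7 kcal/mol, or 30.9 kcal/mol, while the conductor-like model of toluene gives 30.1 kcal/mol, and that leaves 0.8 kcal/mol, inside the margin; had nothing been added, 0.9 kcal/mol would lie between the two.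

How often such an estimate holds was counted on some computed cases of the class; for further cases it may hold less often.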